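What can be read off the drawing before any number is asked for? The reactant `c1coc(/[CH:6]=[CH:4]/[CH2:7][O:8][CH:1]=[CH2:3])n1` is an allyl vinyl ether. C6 is an alkene carbon that carries an oxazole ring, attached through the ring carbon that lies between its oxygen and its nitrogen. C6 is doubly bonded to C4, C4 is joined to the methylene carbon C7, and C7 hangs on the ether oxygen O8. On the other side of O8 stands the vinyl group, made of C1 and the terminal methylene C3. The product `c1coc([C@@H:6]([CH2:3][CH:1]=[O:8])[CH:4]=[CH2:7])n1` tells which bonds must change. C3-C6 forms. O8-C7 breaks. C1-O8 rises to a double bond, which gives the aldehyde, and C7-C4 rises to a double bond, which gives the terminal vinyl group. C3-C1 drops to a single bond, and C4-C6 drops to a single bond. The six reacting atoms form a ring at the transition state, and its shape here is a boat.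

What would somebody say who had only these drawings? The forecaster reasoned that the oxazole ring is conjugated with the alkene in the reactant and that this conjugation would be lost as C6 takes up its new bond. It thought that the boat arrangement would cost extra over a chair, so the barrier should lie above that of an ordinary rearrangement of this kind. The forecaster argued that cleavage at oxygen tends to run in front of carbon-carbon bond making, and it expected a substituent on C6 that can stabilise the allyl fragment to strengthen this tendency. The transition state was expected to be central. The forecaster pictured a single concerted event, and it expected no intermediate.

Before any of this can be tested, two conventions have to be known. For the energies, energies are given in electronic energy at B3LYP-D3(BJ)/def2-SVP in the gas phase, unless something else is named, and a barrier is counted from the minimum at the reactant end of the path. For the bonds, bond orders are Wiberg bond orders in the IAO basis and charges are IAO charges.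

Where do the two bonds stand at the start of the stretch, and what has the climb cost by then? In the calculation, at 2% of the stretch of the path in which the bonds change the electronic energy at B3LYP-D3(BJ)/def2-SVP in the gas phase is 16.2 kcal/mol above the minimum at the reactant end of the path, with C3-C6 at 2.75 Å (bond order 0.03), O8-C7 at 1.50 Å (0.86).

How high is the top? The path shows a barrier in electronic energy above the minimum at the reactant end of the path at B3LYP-D3(BJ)/def2-SVP in the gas phase that comes to 30.9 kcal/mol. A single-point energy on the same geometry yields a barrier in electronic energy above the minimum at the reactant end of the path at ωB97M-V/def2-TZVP//B3LYP-D3(BJ)/def2-SVP in the gas phase that comes to 37.9 kcal/mol. On the height, the blind forecast of 33.0 kcal/mol for the barrier in electronic energy above the minimum at the reactant end of the path at B3LYP-D3(BJ)/def2-SVP in the gas phase came out 2.1 kcal/mol too high.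

Where on the way does this top lie? The transition state comes at 42% of the stretch of the path in which the bonds change. The blind forecast that the transition state would be central holds: judged by how far the bond changes have come, the transition state is central.

What remains is to look beyond the top, at the ether bond and at the new carbon-carbon contact. There, at 74% of the stretch of the path in which the bonds change the electronic energy at B3LYP-D3(BJ)/def2-SVP in the gas phase is 21.7 kcal/mol above the minimum at the reactant end of the path, with C3-C6 at 2.07 Å (bond order 0.64), O8-C7 at 2.37 Å (0.08).

Which of the two bonds moves when? The computed path says that O8-C7 is half changed at 32% of the stretch of the path in which the bonds change, and that C3-C6 is half changed at 61% of that stretch. Concerning the sequence, the blind forecast that O8-C7 would change before C3-C6 along the path holds: along the path O8-C7 changes before C3-C6.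

Is there any stop along the way? As to the form of the path, the forecast that the path would run in one stage holds: the path runs in one stage.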